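`O=[N+]([O-])c1cc[c:5]([N+:9]#[C-:8])cc1`

C5 is the ring carbon that carries the reacting group, and the two ring carbons beside it each bear one hydrogen. The group on C5 is the isocyanide: C5 is bonded to N9, and N9 is joined by a triple bond to the terminal carbon C8. As drawn, N9 bears a formal plus charge and C8 a formal minus charge, and C8 carries no further substituent. Across the ring from C5, in the para position, stands the nitro group, with its own formal plus on nitrogen and formal minus on one oxygen. The ring itself is a benzene ring of six carbons.

The step as drawn is `O=[N+]([O-])c1cc[c:5]([N+:9]#[C-:8])cc1>>O=[N+]([O-])c1cc[c:5]([C:8]#[N:9])cc1`. As drawn, from left to right, this step is a rearrangement of an isocyanide to a nitrile.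

The reactant is para-nitrophenyl isocyanide and the product is para-nitrobenzonitrile. One molecule goes in and one comes out, and both hold the same atoms. One bond breaks and one forms, and both belong to C5: C5-N9 breaks and C5-C8 forms. The link between C8 and N9 is drawn as a triple bond on both sides of the arrow, so these two atoms stay attached to each other throughout the drawn change. What is new in the product is the bond from C5 to C8: C5 now bears the cyano group through its carbon, N9 is the terminal atom, and neither C8 nor N9 carries a formal charge. The nitro group and the four ring hydrogens stand in the same places on both sides of the arrow.

On geometries from B3LYP-D3(BJ)/def2-SVP throughout: electronic energies in the gas phase, with barriers from the reactant at its lowest located minimum. Between B3LYP-D3(BJ)/def2-SVP and ωB97M-V/def2-TZVP this step's barrier moves by -5.1 kcal/mol: from 42.6 kcal/mol to 37.5 kcal/mol. In its class, 192 steps computed alike, the same change comes to -5.0 kcal/mol in the median and to between -5.7 kcal/mol and -4.8 kcal/mol in eight of ten: this step lies inside that span. What to allow for on a next step of this class computed alike: 0.7 kcal/mol around the barrier at B3LYP-D3(BJ)/def2-SVP with the class's median added, as in eight of ten or more of these steps. For this step too the sum came within the allowance: 37.6 kcal/mol, 0.1 kcal/mol from its barrier at ωB97M-V/def2-TZVP.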